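`CCC[C:1](=[O:7])[CH2:6][SiH:9](C)C`

Si9-O7 to make, Si9-C6 to break: those are the two bonds to find in `CCC[C:1](=[O:7])[CH2:6][SiH:9](C)C>>CCC[C:1]([O:7][SiH:9](C)C)=[CH2:6]`. As drawn, from left to right, this step is a 1,3-shift of a silyl group from carbon to oxygen.

The starting material is a ketone. Its carbonyl carbon, C1, carries O7 by a double bond, with a straight propyl chain on one side and the methylene carbon C6 on the other. C6 has two hydrogens and one further neighbour, the silicon Si9. Si9 carries two methyl groups and one hydrogen of its own, and C6 is its single link to the ketone. O7 is a terminal oxygen, bonded to C1 alone. The four reacting atoms therefore form an open chain, Si9, C6, C1, O7, with silicon at one end and oxygen at the other. Neither molecule contains a ring, and neither carries a formal charge.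

Across that chain, the silicon group exchanges one partner for another: Si9-C6 breaks and Si9-O7 forms. Two further bonds change as drawn: C6-C1 rises to a double bond, and C1-O7 drops to a single bond.

The product is a silyl enol ether, an isomer of the ketone. O7 now bridges C1 and Si9, C6 is a terminal methylene group, and C1 bears the propyl chain, O7 and the new double bond to C6. Si9 keeps its two methyl groups and its hydrogen.

Counted from the reactant at its lowest located minimum; in this class one molecule passes through the saddle point; all at B3LYP-D3(BJ)/def2-SVP in the gas phase, the geometries and harmonic frequencies too. The energy that vibrations keep at absolute zero, the zero-point energy, differs between starting point and saddle point: that difference is added. A correction of -0.7 kcal/mol leads from 34.5 kcal/mol in electronic energy to 33.8 kcal/mol with zero-point energy. 135 reactions of the class are counted: their median correction is -1.0 kcal/mol, and four of five run from -1.2 kcal/mol to -0.8 kcal/mol. For a further reaction of the class: its electronic barrier less 1.0 kcal/mol, margin 0.2 kcal/mol: enough in at least four of five counted reactions. What the median correction gives here, 33.5 kcal/mol, misses the computed 33.8 kcal/mol by 0.3 kcal/mol: outside the margin.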